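The forecaster could see the two molecules on the left of the arrow, the two on the right, and the list of bonds that change. It could see no energy and no length from the calculation. The reaction as drawn is `[NH2+:4]([C@:2](c1cncc(-c2ccc(CNC([C@@H](N)C3CCCCC3)=O)o2)c1N)([O-:11])OC)CCC.c1[nH:3][c:1](ccc1)=[O:8]>>c1(c(c(-c2ccc(o2)CNC(=O)[C@H](C2CCCCC2)N)cnc1)N)[C@@:2](OC)([NH:4]CCC)[OH:11].c1cc[c:1]([OH:8])[n:3]c1`.

In kind, the step is a proton relay through 2-pyridone which converts a zwitterionic tetrahedral adduct into the neutral one.

What do the drawn structures fix? In the substrate, C2 carries O11 with a negative formal charge, N4 with a positive one, a methoxy group and a ring. N4 bears H4 and a propyl group. In the pyridone, N3 bears H3 and C1 bears O8. On the right of the arrow, O11 bears the former H3, O8 bears the former H4, and both formal charges are gone. Two bonds form, O11-H3 and H4-O8. Two break, N4-H4 and N3-H3.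

How high should the barrier be? The forecaster reasoned that the separated charges should be poorly stabilised in the gas phase. It expected the reactant side to lie high for that reason. It also expected the loss of the charge separation to release far more energy than the shift of the pyridone to its hydroxy tautomer would cost. The forecaster inferred a figure for the barrier from that picture.

How far should each hydrogen have moved at the saddle point? The forecaster judged O11 the strongest base present. It expected O11 to pull hard on H3 in the reactant. It expected N3-H3 to be stretched past its normal length at the saddle point, short of a complete transfer. The forecaster reasoned that H4 should be firmly bound to N4 and that the neutral carbonyl oxygen O8 should be a modest base. It expected H4 to sit nearer N4, with H4-O8 short of a finished bond.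

Now the energy. The scale is gas-phase electronic energy, from the minimum at the start of the path; in that minimum the molecules form one complex. A neural network potential named OrbMol v2 provided energies and coordinates. The step has a 4.3 kcal/mol barrier. The blind guess of 3.0 kcal/mol for the barrier ended up 1.3 kcal/mol too low. The barrier is counted from a single conformer and arrangement of the partners, and a lower one is not ruled out.

What of the balance between the two sides? For the step as drawn, the calculation yields a reaction energy that comes to -5.5 kcal/mol between the path's two minima, with the products together as one complex.

Next comes H3, the hydrogen on the pyridone nitrogen. The reactant has N3-H3 measuring 1.05 Å at the path's reactant end. The computed saddle point shows N3-H3 measuring 1.33 Å at the saddle. The guess of 1.25 Å for N3-H3 turned out 0.08 Å too short.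

The oxygen that receives H3 needs its own look. The saddle point has O11-H3 measuring 1.16 Å at the saddle point, and the product has O11-H3 at 0.99 Å at the path's end.

What do the bonds around H3 look like in electronic terms? Here the Wiberg bond orders are those of GFN2-xTB. The saddle point shows an N3-H3 bond order of 0.38 at the saddle beside an O11-H3 bond order of 0.49.

And the heavy atoms? The same structure has a C2-O11 bond order of 1.12, a C2-N4 bond order of 0.81 and an O8-C1 bond order of 1.37.

That leaves H4. The reactant has N4-H4 at 1.04 Å at the reactant end of the path. The saddle point has N4-H4 measuring 1.12 Å in the transition state and an N4-H4 bond order of 0.65. Set beside the pyridone nitrogen, N4-H4 in the transition structure, 1.12 Å, is shorter than N3-H3, 1.33 Å.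

The oxygen of the pyridone closes the account. The product has H4-O8 of length 1.00 Å at the product end. The saddle point has an H4-O8 bond order of 0.23 at the saddle and H4-O8 measuring 1.43 Å at the transition state. The guess of 1.40 Å for H4-O8 came out 0.03 Å too short. The potential imitates ωB97M-V in def2-TZVPD. To match DFT on steps of this kind, the energy of the saddle point was lowered by three tenths of a kcal/mol. The electronic energies hold no zero-point energy, and a hydrogen moves in this step.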